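We start from the bonds in `COC(=O)[C:7]1=[CH:10][C@@H:5]2[C:4](=O)[O:6][C@H:1]1[C:3](CO)=[CH:11]2>>COC(=O)[c:7]1[cH:10][cH:5][cH:11][c:3](CO)[cH:1]1.O=[C:4]=[O:6]`: C5-C4 breaks, C1-O6 breaks, and no two atoms that stand apart on the left end up joined on the right. C4 and O6 form the bridge between C5 and C1. C4 also bears the carbonyl oxygen, and these three atoms leave as carbon dioxide. What stays behind is a carbocycle of six atoms, and it ends up as a benzene ring. C7 bears the ester group and C3 the hydroxymethyl group. The step drawn here, read from left to right, is a retro-Diels-Alder loss of carbon dioxide from the bicyclic adduct of a 2-pyrone and an alkyne.

So what do we write on the board as the barrier of this step? How high is the saddle point, in which kind of energy, and counted from which zero? We need a convention for that. Energies are given in electronic energy at ωB97M-V/def2-TZVP//B3LYP-D3(BJ)/def2-SVP in the gas phase, unless something else is named, and a barrier is counted from the reactant at its lowest located minimum. On that footing the step has a 19.5 kcal/mol barrier in electronic energy above the reactant at its lowest located minimum at ωB97M-V/def2-TZVP//B3LYP-D3(BJ)/def2-SVP in the gas phase. The saddle point stays the same from here on, and we now go through the kinds of energy one at a time.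

Our next stop is the zero-point energy, where the step has a 17.6 kcal/mol barrier in electronic energy with zero-point energy above the reactant at its lowest located minimum at ωB97M-V/def2-TZVP//B3LYP-D3(BJ)/def2-SVP in the gas phase. As a shift, going from electronic energy to electronic energy with zero-point energy at B3LYP-D3(BJ)/def2-SVP in the gas phase lowers the barrier, counted from the reactant at its lowest located minimum, by 1.9 kcal/mol.

The enthalpy of activation is the heat taken up at constant pressure in going from the reactant to the transition state. Our step shows a 17.8 kcal/mol barrier in enthalpy above the reactant at its lowest located minimum at ωB97M-V/def2-TZVP//B3LYP-D3(BJ)/def2-SVP in the gas phase. Seen as a shift, going from electronic energy to enthalpy at B3LYP-D3(BJ)/def2-SVP in the gas phase lowers the barrier, counted from the reactant at its lowest located minimum, by 1.7 kcal/mol.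

Now we come to the free energy, and the board carries a 17.5 kcal/mol barrier in free energy (harmonic, 1 atm) above the reactant at its lowest located minimum at ωB97M-V/def2-TZVP//B3LYP-D3(BJ)/def2-SVP in the gas phase. In shift form, going from electronic energy to free energy (harmonic, 1 atm) at B3LYP-D3(BJ)/def2-SVP in the gas phase lowers the barrier, counted from the reactant at its lowest located minimum, by 2.0 kcal/mol.

What does the treatment of the low modes do to the count? We write down a 17.4 kcal/mol barrier in free energy (low modes after Grimme, 1 atm) above the reactant at its lowest located minimum at ωB97M-V/def2-TZVP//B3LYP-D3(BJ)/def2-SVP in the gas phase. And the standard state? Here we note a 17.5 kcal/mol barrier in free energy (harmonic, 1 M) above the reactant at its lowest located minimum at ωB97M-V/def2-TZVP//B3LYP-D3(BJ)/def2-SVP in the gas phase, and beside it a 17.4 kcal/mol barrier in free energy (low modes after Grimme, 1 M) above the reactant at its lowest located minimum at ωB97M-V/def2-TZVP//B3LYP-D3(BJ)/def2-SVP in the gas phase.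

That leaves the starting point of the count. The left side holds one molecule, so the question of partners stays off the board. The path has a minimum at its reactant end, and that minimum is a starting point of its own. From there we count a 19.6 kcal/mol barrier in electronic energy above the minimum at the reactant end of the path at ωB97M-V/def2-TZVP//B3LYP-D3(BJ)/def2-SVP in the gas phase.

Where does the step lead? It leads to the benzene ring and carbon dioxide on the right. The step has a reaction energy in electronic energy between the minima at the two ends of the path at ωB97M-V/def2-TZVP//B3LYP-D3(BJ)/def2-SVP in the gas phase that comes to -47.4 kcal/mol. It also has a reaction energy in electronic energy between the minima at the two ends of the path at B3LYP-D3(BJ)/def2-SVP in the gas phase that comes to -53.9 kcal/mol.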